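Look at the two molecules, and start with what sits on the reacting atoms. In `C/[CH:6]=[S+:1]/[O-:8]`, C6 carries a methyl group and a hydrogen and is joined to S1, and S1 carries O8. In `O=C(C1CC1)[CH:5]=[CH2:2]`, C2 is a bare methylene end, while C5 carries one hydrogen and the ketone, whose carbonyl carbon also bears a cyclopropyl ring. Here is the step as drawn: `C/[CH:6]=[S+:1]/[O-:8].O=C(C1CC1)[CH:5]=[CH2:2]>>C[C@H:6]1[S:1][O:8][C@H:5](C(=O)C2CC2)[CH2:2]1`. The step drawn here, read from left to right, is a 1,3-dipolar cycloaddition of a sulfine (a thiocarbonyl oxide) to an alkene.

Which bonds change? You can read that off the drawing: C6-C2 forms and O8-C5 forms, and these two new bonds close a ring of five atoms. In the same step C6-S1 drops to a single bond, and so does C2-C5.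

What would you expect from the structures alone? The forecaster expected the ketone to make the addition easier than with a plain alkene. It expected the acyl group on C5 to add some cost at the forming O8-C5 bond. The forecaster reasoned that the sulfine would have to distort and that the alkene would have to pyramidalize. It thought the sulfur-oxygen single bond in the ring would be weak, so the energy released should be smaller than for an all-carbon ring. The forecaster judged that the step should still run clearly downhill, since two pi bonds would be traded for two sigma bonds.

So how high is the barrier? First fix your terms: what follows is electronic energy at ωB97M-V/def2-TZVP on geometries from B3LYP-D3(BJ)/def2-SVP in the gas phase wherever nothing else is named, with each barrier counted from the separated molecules. The calculation gives a barrier of 15.7 kcal/mol in electronic energy above the separated molecules at ωB97M-V/def2-TZVP//B3LYP-D3(BJ)/def2-SVP in the gas phase. The blind forecast of 19.0 kcal/mol for the barrier in electronic energy above the separated molecules at ωB97M-V/def2-TZVP//B3LYP-D3(BJ)/def2-SVP in the gas phase lies 3.3 kcal/mol over the calculated value.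

From where do you start counting, though? The two partners also form a complex, and the same saddle point stands at a barrier of 21.2 kcal/mol in electronic energy above the complex of the two partners at ωB97M-V/def2-TZVP//B3LYP-D3(BJ)/def2-SVP in the gas phase. How far apart do the two zeros lie? Counted from the complex of the two partners the barrier in electronic energy at B3LYP-D3(BJ)/def2-SVP in the gas phase is 8.8 kcal/mol higher than counted from the separated molecules. Keep basis-set superposition in mind: with a double-zeta basis, partners that sit close use each other's basis functions, so the complex and the saddle point both come out a few kcal/mol too low relative to the separated molecules.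

Now hold the geometries fixed and change only the method. What do you get? The barrier in electronic energy above the separated molecules in the gas phase, always with the saddle point and the minima on both sides as optimised at B3LYP-D3(BJ)/def2-SVP, comes to 4.2 kcal/mol at B3LYP-D3(BJ)/def2-SVP, 13.6 kcal/mol at B3LYP/6-31G(d), 4.7 kcal/mol at B3LYP-D3(BJ)/6-31G(d), 8.0 kcal/mol at M06-2X/6-31G(d) and 15.7 kcal/mol at ωB97M-V/def2-TZVP. Take the comparisons one at a time. Set against B3LYP-D3(BJ)/def2-SVP, B3LYP/6-31G(d)//B3LYP-D3(BJ)/def2-SVP raises the barrier, counted from the separated molecules, by 9.4 kcal/mol, both in electronic energy in the gas phase. Next, set against B3LYP-D3(BJ)/def2-SVP, B3LYP-D3(BJ)/6-31G(d)//B3LYP-D3(BJ)/def2-SVP moves the barrier, counted from the separated molecules, by 0.5 kcal/mol, which counts as about the same, both in electronic energy in the gas phase. And set against B3LYP-D3(BJ)/def2-SVP, M06-2X/6-31G(d)//B3LYP-D3(BJ)/def2-SVP raises the barrier, counted from the separated molecules, by 3.8 kcal/mol, both in electronic energy in the gas phase.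

The solvent shifts come at the end of this survey. Going from the gas phase to a conductor-like polarizable continuum model of acetonitrile at B3LYP-D3(BJ)/def2-SVP, in electronic energy, raises the barrier, counted from the separated molecules, by 2.8 kcal/mol, and going from the gas phase to the SMD (solvation model based on density) continuum model of acetonitrile at B3LYP-D3(BJ)/def2-SVP, in electronic energy, raises the barrier, counted from the separated molecules, by 1.9 kcal/mol. For the other solvent, going from the gas phase to a conductor-like polarizable continuum model of toluene at B3LYP-D3(BJ)/def2-SVP, in electronic energy, raises the barrier, counted from the separated molecules, by 1.5 kcal/mol, and going from the gas phase to the SMD (solvation model based on density) continuum model of toluene at B3LYP-D3(BJ)/def2-SVP, in electronic energy, raises the barrier, counted from the separated molecules, by 1.3 kcal/mol.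

Where does the step lead? The path has a reaction energy in electronic energy between the minima at the two ends of the path at ωB97M-V/def2-TZVP//B3LYP-D3(BJ)/def2-SVP in the gas phase that comes to -27.7 kcal/mol. The calculation also has a reaction energy in electronic energy between the minima at the two ends of the path at B3LYP-D3(BJ)/def2-SVP in the gas phase that comes to -33.8 kcal/mol. The step shows a reaction energy in electronic energy between the separate, relaxed molecules of the two sides at ωB97M-V/def2-TZVP//B3LYP-D3(BJ)/def2-SVP in the gas phase that comes to -36.5 kcal/mol. The blind forecast of -24.0 kcal/mol for the reaction energy in electronic energy between the separate, relaxed molecules of the two sides at ωB97M-V/def2-TZVP//B3LYP-D3(BJ)/def2-SVP in the gas phase lies 12.5 kcal/mol over the calculated value.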